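Read the drawn structures and note what sits at each reacting atom: `C/[N:1]=[CH:7]/C.C[NH:6][CH2:4]O>>C[N:1]([CH:7](C)[NH:6]C)[CH2:4]O`. A class means here the same pattern of bonds that form, break or change their order, between the same elements; its members are steps of two public data sets, computed anew.

Start with the imine, `C/[CH:7]=[N:1]/C`. N1 carries a methyl group and is double-bonded to C7, and C7 carries one hydrogen and a methyl group. Now take its partner, `C[NH:6][CH2:4]O`. Its nitrogen, N6, bears a methyl group and one hydrogen and is bonded to C4. C4 is a methylene carbon that also carries a hydroxyl group. What surrounds the four reacting atoms, then? You find only methyl groups, hydrogens and that one hydroxyl group. Neither molecule carries a formal charge as drawn.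

What has to happen between these atoms? Follow the labels from one side of the arrow to the other. On the left, N6 is bonded to C4; on the right, it is bonded to C7. So the N6-C7 bond forms and the C4-N6 bond breaks. Where does C4 end up? On N1: the C4-N1 bond forms. And the C7-N1 bond? It drops to a single bond. Does the hydrogen on N6 change its place? As drawn, it stays on N6. Does the hydroxyl group take part? As drawn, it stays on C4, and no bond to oxygen changes. At the saddle point, you have a ring of four atoms: N1, C7, N6 and C4.

What is new in `C[NH:6][CH:7](C)[N:1](C)[CH2:4]O`? N1 now bears three carbons: its methyl group, C4 and C7. C7 now bears two nitrogens, N1 and N6, beside its hydrogen and methyl group.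

Geometries from B3LYP-D3(BJ)/def2-SVP; on them electronic energies in the gas phase, barriers from the separated molecules. Between B3LYP/def2-SVP and B3LYP-D3(BJ)/def2-SVP this step's barrier moves by -7.2 kcal/mol: from 72.5 kcal/mol to 65.3 kcal/mol. The class's own record, 106 steps computed alike: a median move of -6.7 kcal/mol, eight of ten from -8.1 kcal/mol to -5.1 kcal/mol: this step lies inside that span. For a next step of this class computed alike: add the class's median to the barrier at B3LYP/def2-SVP and allow for 1.6 kcal/mol: in eight of ten or more of these steps the sum lay that near the barrier at B3LYP-D3(BJ)/def2-SVP. For this step the sum is 65.8 kcal/mol and the barrier at B3LYP-D3(BJ)/def2-SVP 65.3 kcal/mol: 0.5 kcal/mol apart, within the allowance; taken as it is, the barrier at B3LYP/def2-SVP misses that at B3LYP-D3(BJ)/def2-SVP by 7.2 kcal/mol; this step is itself among the 106 steps counted.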